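At the reactant end of the path lie two separate molecules, an azide and an alkyne. The step as drawn is `CC[N:9]=[N+:1]=[N-:6].c1cncc(C[C:5]#[CH:8])c1>>CC[n:9]1[n:1][n:6][c:5](Cc2cccnc2)[cH:8]1`. The step drawn here, read from left to right, is a 1,3-dipolar cycloaddition of an azide to an alkyne.

The azide carries an ethyl group on N9, and its three nitrogens form an unbranched chain in the sequence N9, N1, N6. N9 is drawn double-bonded to N1, and N1 double-bonded to N6, with a formal positive charge on the central atom N1 and a formal negative charge on the terminal atom N6. The alkyne has a triple bond between C5 and C8. C8 is the terminal carbon and bears a hydrogen, while C5 bears a methylene group. That methylene group links the alkyne to a pyridine ring of six atoms, and no bond of the pyridine ring is drawn as changing.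

On the product side, N9 still bears the ethyl group, C5 still bears the methylene group and C8 still bears its hydrogen. The three nitrogens and the two alkyne carbons now stand in one ring of five atoms. Two bonds form to close it: N9-C8 joins the ethyl-bearing nitrogen to the terminal carbon, and N6-C5 joins the terminal nitrogen to the carbon that bears the methylene group.

The path between these structures can now be followed. The level is B3LYP-D3(BJ)/def2-SVP in the gas phase, the energies are given in electronic energy and a barrier is counted from the complex of the two partners, unless something else is named. Bond orders are Wiberg bond orders in the IAO basis and charges are IAO charges. The atom pairs to watch are N9 with C8 and N6 with C5, the pairs that the new bonds must join. 4% into the stretch of the path in which the bonds change, the electronic energy at B3LYP-D3(BJ)/def2-SVP in the gas phase stands at 15.7 kcal/mol above the complex of the two partners; N9-C8 is 2.43 Å long (bond order 0.08), N6-C5 is 2.52 Å long (0.07).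

Where on the path does the transition state lie? 29% of the stretch of the path in which the bonds change lies before the transition state. How high does that saddle point stand? The calculation gives a barrier that comes to 21.1 kcal/mol above the complex of the two partners, in electronic energy at B3LYP-D3(BJ)/def2-SVP in the gas phase. Beside it stands a barrier that comes to 24.9 kcal/mol above the complex of the two partners, in electronic energy at ωB97M-V/def2-TZVP//B3LYP-D3(BJ)/def2-SVP in the gas phase. How far have the forming bonds come at this saddle point? Early or late is judged here by the bond orders: on average the two forming bonds have come 22% of their way at the transition state (early under 40%, late over 60%), which makes it early; the place on the way, in per cent of the stretch, is a second measure. Which of the two, N9-C8 or N6-C5, has come further there? At the transition state, N9-C8 and N6-C5 are about equally far along. Do these two bonds change together along the path, or one after the other? Along the path N9-C8 and N6-C5 change together. N9-C8 reaches half of its change at 54% of the stretch of the path in which the bonds change, and N6-C5 reaches half of its change at 55% of that stretch. The path runs in one stage.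

The same two labels, N9-C8 and N6-C5, are the ones to read at the next point. 76% into the stretch of the path in which the bonds change, the electronic energy at B3LYP-D3(BJ)/def2-SVP in the gas phase stands at 19.0 kcal/mol below the complex of the two partners; N9-C8 is 1.67 Å long (bond order 0.93), N6-C5 is 1.66 Å long (0.96). The path goes on beyond the point at 76% of that stretch: the energy there is still 50.1 kcal/mol above the minimum at the product end of the path. For the whole step, the computed result is a reaction energy that comes to -69.1 kcal/mol between the minima at the two ends of the path, in electronic energy at B3LYP-D3(BJ)/def2-SVP in the gas phase.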